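Look at what is drawn before anything else. In `C[O:9][C:7][CH2:2]F` the carbon C7 carries the methoxy group through O9 and has one other neighbour, C2; it has no hydrogen and only two bonds. C2 bears a fluorine, an unnamed hydrogen and the named hydrogen H2. Now look at `C[O:9][C:7][CH2:2]c1ccc(C(F)(F)F)cc1`: the frame is the same, and a 4-(trifluoromethyl)phenyl group stands on C2 where the fluorine stood. What happens to these molecules? Here is the fluoro step as drawn: `C[O:9][C:7][CH2:2]F>>C[O:9]/[CH:7]=[CH:2]/F`. You see H2 pass from C2 to C7: H2-C7 forms, H2-C2 breaks, and C2-C7 rises to a double bond. The 4-(trifluoromethyl)phenyl member does the same thing, ending in `CO/C=C/c1ccc(C(F)(F)F)cc1`.

Where, then, is the change? Right on a reacting atom: the varied group sits on C2, the carbon that gives up H2, one bond away from C7, the carbon that takes it. That leaves you with questions. How high is the barrier in each member? What does each saddle point look like? Where does each step end?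

Before any energy, the ground rules: the level is ωB97M-V/def2-TZVP//B3LYP-D3(BJ)/def2-SVP in the gas phase and the energies are given in electronic energy, unless something else is named; a barrier is counted from the minimum at the reactant end of the path. Now the barrier question: from the fluoro member to the 4-(trifluoromethyl)phenyl member the barrier in electronic energy above the minimum at the reactant end of the path at ωB97M-V/def2-TZVP//B3LYP-D3(BJ)/def2-SVP in the gas phase goes down by 3.0 kcal/mol, from 23.7 kcal/mol to 20.7 kcal/mol.

Turn to the saddle points, and hold them side by side. Note that bond orders are Wiberg bond orders in the IAO basis and charges are IAO charges, at B3LYP-D3(BJ)/def2-SVP. You changed the group on C2. Ask about H2-C2, the bond on that very atom, and then about H2-C7 at the other end of the hydrogen's path. What do you find, along with the charges on H2 and C7? The two members are about the same in the share of its change in bond order that H2-C7 has made, the share of its change in bond order that H2-C2 has made, the charge on H2 and the charge on C7, all at the transition state. And where does the saddle point sit along the path? The transition state is central in both members.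

That leaves the atom that carries the change. What charge sits on C2 at the saddle point? The charge on C2 at the transition state of the 4-(trifluoromethyl)phenyl member, -0.18 e, is more negative than that at the transition state of the fluoro member, 0.11 e.

Follow each path to its product. How does the step end? The reaction energy in electronic energy between the minima at the two ends of the path at ωB97M-V/def2-TZVP//B3LYP-D3(BJ)/def2-SVP in the gas phase for the fluoro member, -44.8 kcal/mol, is higher than that for the 4-(trifluoromethyl)phenyl member, -49.9 kcal/mol.

One thing remains for you to judge. How far does the effect on the barrier hang on the method? Set beside the earlier pair a 22.0 kcal/mol barrier in electronic energy above the minimum at the reactant end of the path at B3LYP-D3(BJ)/def2-SVP in the gas phase for the fluoro member and an 18.7 kcal/mol barrier in electronic energy above the minimum at the reactant end of the path at B3LYP-D3(BJ)/def2-SVP in the gas phase for the 4-(trifluoromethyl)phenyl member.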